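On seeing `C=[C:2]=[C:3](O)C[O:5][C:7](C)=O>>C=[C:2]1[O:5]C[C:3]1(O)[C:7](C)=O`, the forecaster thought of a single motion, an acyl migration coupled to ring closure. The labels show what has to happen. In the reactant `C=[C:2]=[C:3](O)C[O:5][C:7](C)=O`, C2 is the central carbon of an allene and C3 is the allene carbon that bears the hydroxyl group and a methylene arm. That arm carries the ester oxygen O5, which is bonded to the acyl carbon C7. In the product `C=[C:2]1[O:5]C[C:3]1(O)[C:7](C)=O`, O5 is bonded to C2 and C7 is bonded to C3. A four-membered ring of C2, O5, the methylene carbon and C3 now carries an exocyclic methylene on C2, with a hydroxyl group and an acetyl group on C3. Two bonds form, C7-C3 and O5-C2; C7-O5 breaks, and C3-C2 drops to a single bond.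

The forecaster pictured a shift of an acyl group from oxygen to carbon joined to a closure like a cycloaddition. The forecaster reasoned that this would be a costly change. The forecaster argued that the ester group would give up its stabilisation as C7 became a simple ketone carbon. It reasoned that a cumulated double bond would be consumed and that the new ring would be small. The forecaster thought the hydroxyl group would help a little, in the mistaken belief that it should make C3 nucleophilic toward the acyl carbon; in an enol the nucleophilic carbon is the far one, here C2. The forecaster judged that three bonds changing in one compact geometry would demand considerable distortion, since O5 would have to reach C2 while C7 reached C3 across the same short chain. From these costs the forecaster inferred a value for the barrier. The forecaster concluded that the transition state would be late, because the ring would be small and the ester stabilisation would be gone. With that in mind, the forecaster pictured C7-O5 as already stretched and O5-C2 as already on its way to a bond, and it guessed a length for each.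

Now the calculation. The level is ωB97M-V/def2-TZVP//B3LYP-D3(BJ)/def2-SVP in the gas phase and the energies are given in electronic energy, unless something else is named; a barrier is counted from the minimum at the reactant end of the path. For the passage from `C=C=C(O)COC(C)=O` to `C=C1OCC1(O)C(C)=O` the calculation gives a barrier of 85.9 kcal/mol in electronic energy above the minimum at the reactant end of the path at ωB97M-V/def2-TZVP//B3LYP-D3(BJ)/def2-SVP in the gas phase. The blind forecast of 45.0 kcal/mol for the barrier in electronic energy above the minimum at the reactant end of the path at ωB97M-V/def2-TZVP//B3LYP-D3(BJ)/def2-SVP in the gas phase was 40.9 kcal/mol too low.

The saddle point carries a single imaginary frequency of 251i cm-1, and the path runs in one stage. The bond that closes onto C2 comes next. The saddle point has O5-C2 measuring 1.53 Å at the transition state. The forecast of 1.95 Å for O5-C2 was 0.42 Å too long. The path ends with O5-C2 measuring 1.38 Å at the product end of the path.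

The ester bond to the acyl carbon is the one that breaks, and the reactant end of the path has C7-O5 measuring 1.36 Å at the reactant end of the path. At the saddle point the optimised structure has C7-O5 measuring 1.67 Å at the transition state. The forecast of 2.05 Å for C7-O5 was 0.38 Å too long. The new carbon-carbon bond shows C7-C3 measuring 2.59 Å and then C7-C3 measuring 1.54 Å at the product end of the path.

In the motion across the saddle point, of the stretching of the three forming and breaking bonds in the imaginary mode, C7-O5 makes up 79%. Of the stretching of the three forming and breaking bonds in the imaginary mode, C7-C3 makes up 15%.

How far have the bonds come? Bond orders are Wiberg bond orders in the IAO basis and charges are IAO charges, at B3LYP-D3(BJ)/def2-SVP. The saddle point has O5-C2 with a bond order of 0.79 at the transition state, C7-O5 with a bond order of 0.56 and C7-C3 with a bond order of 0.17. The old allene bond appears as C3-C2 with a bond order of 1.20. The new carbon-oxygen bond joins two atoms whose charges can be followed along the path. The reactant holds -0.10 e on C2 at the reactant end of the path and -0.33 e on O5. At the saddle point the same atoms carry 0.18 e on C2 at the transition state and -0.24 e on O5.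

Bond by bond, O5-C2 stands at 76% of its change in bond order. Of the other two, C7-O5 stands at 47% of its change in bond order, and C7-C3 stands at 18% of its change in bond order. The three forming and breaking bonds have made 47% of their change in bond order on average. As for the position of the saddle point, the blind forecast that the transition state would be late does not hold: the saddle point is central.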